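What happens to a barrier, and to the two new bonds at the transition state, when you exchange one group on a carbon that is about to bond? Look at the structures with me. The molecule `N#C[C:1]#[N+:2][O-:7]` meets `CC(=O)/[CH:5]=[CH:4]/Cl` in the chloro member and `CC(=O)/[CH:5]=[CH:4]/C(F)(F)F` in the trifluoromethyl member. Which atoms connect? C1 bonds to C4 and O7 bonds to C5: two bonds form, and a ring of five atoms closes. Where does the change sit? C4 carries chlorine in one member and the trifluoromethyl group in the other, so the varied group stands on an atom that gains a bond, right next to C5, the atom that gains the other. C5 carries the acetyl group in both members.

That leaves you three questions. What does the exchange do to the barrier? How far apart are C1 and C4 at the transition state? And what happens at the other end, at O7 and C5?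

Start with the energy, and take its convention along: what follows is electronic energy at ωB97M-V/def2-TZVP on geometries from B3LYP-D3(BJ)/def2-SVP in the gas phase wherever nothing else is named, with each barrier counted from the separated molecules. For the barrier itself, going from the trifluoromethyl member to the chloro member raises the barrier in electronic energy above the separated molecules at ωB97M-V/def2-TZVP//B3LYP-D3(BJ)/def2-SVP in the gas phase by 2.6 kcal/mol, from 10.6 kcal/mol to 13.2 kcal/mol. For a second view, the barrier in electronic energy above the separated molecules at B3LYP-D3(BJ)/def2-SVP in the gas phase for the trifluoromethyl member, 6.9 kcal/mol, is lower than that for the chloro member, 9.8 kcal/mol.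

Now open up the two transition states, with one convention for what comes: charges are IAO charges and bond orders are Wiberg bond orders in the IAO basis, at B3LYP-D3(BJ)/def2-SVP. In the calculation, the transition state is early in both members. Go to C4, the carbon that carries the change, and to its new bond with C1. C1-C4 at the transition state of the trifluoromethyl member, 2.20 Å, is longer than that bond at the transition state of the chloro member, 2.14 Å. Next you ask about O7-C5, then about the charges on C1 and O7. The two members are about the same in the O7-C5 distance, the charge on C1 and the charge on O7, all at the transition state. What about the two carbons of the old double bond? Look at the carbon with the varied group: the charge on C4 at the transition state of the chloro member, -0.12 e, is more positive than that at the transition state of the trifluoromethyl member, -0.18 e. Its neighbour gives the second contrast: the charge on C5 at the transition state of the chloro member, -0.17 e, is more negative than that at the transition state of the trifluoromethyl member, -0.14 e.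

Where does the step end? Each ring closes: the chloro member gives `CC(=O)[C@H]1ON=C(C#N)[C@@H]1Cl`, the trifluoromethyl member `CC(=O)[C@H]1ON=C(C#N)[C@@H]1C(F)(F)F`. The reaction energy in electronic energy between the separate, relaxed molecules of the two sides at ωB97M-V/def2-TZVP//B3LYP-D3(BJ)/def2-SVP in the gas phase for the trifluoromethyl member, -50.4 kcal/mol, is lower than that for the chloro member, -48.0 kcal/mol.

Does the C1-C4 distance go along with the barrier in this pair?

In this pair the lower barrier in electronic energy above the separated molecules at ωB97M-V/def2-TZVP//B3LYP-D3(BJ)/def2-SVP in the gas phase goes with the longer C1-C4 distance at the transition state.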